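`C[Si:2](C)(C)[C@H:3]1[CH:1]=[CH:6][CH:4]=[C:5]1c1ccco1>>C[Si:2](C)(C)[C@@H:1]1[CH:3]=[C:5](c2ccco2)[CH:4]=[CH:6]1`

`CC(=O)[C:5]1=[CH:4][CH:6]=[CH:1][C@H:3]1[Si:2](C)(C)C>>CC(=O)[C:5]1=[CH:3][C@H:1]([Si:2](C)(C)C)[CH:6]=[CH:4]1`

As drawn, from left to right, either reaction is a [1,5]-sigmatropic shift of a silyl group around a cyclopentadiene ring.

The 2-furyl member and the acetyl member share one core: a ring of five carbons with a trimethylsilyl group on its one saturated carbon. In each reactant that carbon is C3, which also carries a hydrogen, and the ring double bonds are C1-C6 and C4-C5. The bond changes are the same in both reactions: Si2-C3 breaks and Si2-C1 forms, which takes the silicon from C3 to its ring neighbour C1. C3-C5 rises to a double bond and C6-C4 rises to a double bond. C1-C6 drops to a single bond and C4-C5 drops to a single bond.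

The one group that is changed stands on C5. In the 2-furyl member it is a furan ring, joined through the carbon next to its oxygen. In the acetyl member it is a carbonyl carbon bearing a methyl group, joined to C5 directly. C5 is bonded to C3, so the group sits next to the carbon whose bond to silicon breaks. C5 itself has no bond to silicon at either end. Each product is again a cyclopentadiene, with the trimethylsilyl group and a hydrogen on C1 and the varied group on C5, now a carbon of the C3-C5 double bond.

One set of geometries, from B3LYP-D3(BJ)/def2-SVP, serves both levels; for either member a barrier is the height above the reactant at its lowest located minimum; which barrier is the lower is said only for gaps over 1.0 kcal/mol; the kind of energy and the medium stay the same throughout: electronic energy, in the gas phase. At B3LYP-D3(BJ)/def2-SVP one finds a barrier of 15.4 kcal/mol for the 2-furyl member and of 14.6 kcal/mol for the acetyl member, a gap of 0.8 kcal/mol: too close to call. For the 2-furyl member the barrier at B3LYP-D3(BJ)/def2-TZVP is 15.6 kcal/mol, for the acetyl member it is 14.2 kcal/mol; the gap is 1.4 kcal/mol, and the lower barrier is the acetyl member's. Set against B3LYP-D3(BJ)/def2-SVP, B3LYP-D3(BJ)/def2-TZVP moves the 2-furyl member's barrier by +0.2 kcal/mol and the acetyl member's by -0.4 kcal/mol: the gap (the acetyl member's barrier less the 2-furyl member's) goes from -0.8 kcal/mol to -1.4 kcal/mol and so moves by 0.6 kcal/mol. For the 132 pairs counted in this class, which 107 reactions make up, the same change of level moves a barrier by 0.4 kcal/mol in the median and a pair's gap by 0.3 kcal/mol, sizes without sign; eight of ten gaps move by 0.6 kcal/mol or less; 98 of the pairs have a gap that is called at B3LYP-D3(BJ)/def2-SVP: at B3LYP-D3(BJ)/def2-TZVP the order is kept in 93 of these, turned round in none and too close to call in 5; the count takes in this pair too. For a further pair of this class, the gap at B3LYP-D3(BJ)/def2-TZVP is estimated as the gap at B3LYP-D3(BJ)/def2-SVP, plus or minus 0.6 kcal/mol in eight cases of ten; the barriers themselves move somewhat further: 0.4 kcal/mol in the median against 0.3 kcal/mol, less than twice as far; these numbers are on the change of level alone, not on how true either level is. Worked on this pair: a move of 0.6 kcal/mol, within the allowance of 0.6 kcal/mol; too close to call at B3LYP-D3(BJ)/def2-SVP, the pair's order is called at B3LYP-D3(BJ)/def2-TZVP: the acetyl member has the lower barrier.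

How often such an estimate holds was counted on some computed cases of the class; for further cases it may hold less often.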